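In `CC(C)(C)O/[CH:6]=[CH:7]/C`, C6 carries a tert-butoxy group through its oxygen and C7 carries a methyl group, and each of these two alkene carbons keeps one hydrogen. In `[CH2:2]=[N+:4]=[N-:8]`, C2 is a methylene end bonded to N4, the central nitrogen with the positive formal charge, and N8 is the terminal nitrogen with the negative formal charge. The reaction as drawn is `[CH2:2]=[N+:4]=[N-:8].CC(C)(C)O/[CH:6]=[CH:7]/C>>CC(C)(C)O[C@H:6]1[N:8]=[N:4][CH2:2][C@@H:7]1C`. As drawn, from left to right, this step is a 1,3-dipolar cycloaddition of a diazo compound to an alkene. Two bonds form, C2-C7 and N8-C6, and the product has a five-membered ring of C6, N8, N4, C2 and C7. C7-C6 drops to a single bond, and C2-N4 drops to a single bond as well. The saddle point and the minima on both sides were optimised at B3LYP-D3(BJ)/def2-SVP, and every other level here is a single point on those geometries. How high is the barrier at that level, what does each other level give, and what does the dispersion term contribute? Here the level is B3LYP-D3(BJ)/def2-SVP in the gas phase, energies are told in electronic energy and a barrier is measured from the separated molecules, save where something else is named.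

The geometry's own level assigns the step a 15.5 kcal/mol barrier in electronic energy above the separated molecules at B3LYP-D3(BJ)/def2-SVP in the gas phase. A first single point on these structures yields a 22.4 kcal/mol barrier in electronic energy above the separated molecules at B3LYP/def2-SVP//B3LYP-D3(BJ)/def2-SVP in the gas phase. On a second basis set, the calculation gives a 20.8 kcal/mol barrier in electronic energy above the separated molecules at B3LYP/6-31G(d)//B3LYP-D3(BJ)/def2-SVP in the gas phase. With the dispersion term on that basis set comes a 13.9 kcal/mol barrier in electronic energy above the separated molecules at B3LYP-D3(BJ)/6-31G(d)//B3LYP-D3(BJ)/def2-SVP in the gas phase. A third basis set, dispersion term included, comes with a 17.6 kcal/mol barrier in electronic energy above the separated molecules at B3LYP-D3(BJ)/def2-TZVP//B3LYP-D3(BJ)/def2-SVP in the gas phase. The remaining level carries a 17.4 kcal/mol barrier in electronic energy above the separated molecules at M06-2X/6-31G(d)//B3LYP-D3(BJ)/def2-SVP in the gas phase.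

Now the reaction energies. The geometry's own level assigns the step a reaction energy of -33.4 kcal/mol in electronic energy between the separate, relaxed molecules of the two sides at B3LYP-D3(BJ)/def2-SVP in the gas phase. The single points, in the same order, yield a reaction energy of -27.2 kcal/mol in electronic energy between the separate, relaxed molecules of the two sides at B3LYP/def2-SVP//B3LYP-D3(BJ)/def2-SVP in the gas phase and a reaction energy of -31.4 kcal/mol in electronic energy between the separate, relaxed molecules of the two sides at B3LYP/6-31G(d)//B3LYP-D3(BJ)/def2-SVP in the gas phase. The next two come to a reaction energy of -37.6 kcal/mol in electronic energy between the separate, relaxed molecules of the two sides at B3LYP-D3(BJ)/6-31G(d)//B3LYP-D3(BJ)/def2-SVP in the gas phase and a reaction energy of -29.1 kcal/mol in electronic energy between the separate, relaxed molecules of the two sides at B3LYP-D3(BJ)/def2-TZVP//B3LYP-D3(BJ)/def2-SVP in the gas phase. The remaining level carries a reaction energy of -43.1 kcal/mol in electronic energy between the separate, relaxed molecules of the two sides at M06-2X/6-31G(d)//B3LYP-D3(BJ)/def2-SVP in the gas phase.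

What separates each level from the geometry's own? For the dispersion term, at B3LYP-D3(BJ)/def2-SVP, in electronic energy, the D3(BJ) dispersion term lowers the barrier, counted from the separated molecules, by 6.9 kcal/mol. On the second basis set, in electronic energy in the gas phase, the change from B3LYP-D3(BJ)/def2-SVP to B3LYP/6-31G(d)//B3LYP-D3(BJ)/def2-SVP raises the barrier, counted from the separated molecules, by 5.3 kcal/mol (this shift includes the effect of dropping the dispersion correction). With the dispersion term in place on that basis set, in electronic energy in the gas phase, the change from B3LYP-D3(BJ)/def2-SVP to B3LYP-D3(BJ)/6-31G(d)//B3LYP-D3(BJ)/def2-SVP lowers the barrier, counted from the separated molecules, by 1.6 kcal/mol. For the third basis set, in electronic energy in the gas phase, the change from B3LYP-D3(BJ)/def2-SVP to B3LYP-D3(BJ)/def2-TZVP//B3LYP-D3(BJ)/def2-SVP raises the barrier, counted from the separated molecules, by 2.1 kcal/mol. Finally, in electronic energy in the gas phase, the change from B3LYP-D3(BJ)/def2-SVP to M06-2X/6-31G(d)//B3LYP-D3(BJ)/def2-SVP raises the barrier, counted from the separated molecules, by 1.9 kcal/mol. Outside that comparison, ωB97M-V/def2-TZVP, which benchmarks usually find more accurate, gives this step a barrier of 19.5 kcal/mol and a reaction energy of -39.4 kcal/mol on the same geometries.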